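Take the structures as drawn: `C=C[O-:6].CO/[CH:7]=[CH:8]/[CH:1]=O>>C=C[O:6][C@H:7](OC)/[CH:8]=[CH:1]/[O-]`. On the left, O6 carries the negative charge and is bonded to a vinyl group. In the second partner, C7 carries a methoxy group and one hydrogen and stands in a double bond to C8. C8 is joined in turn to C1, the carbon of an aldehyde group. On the right, O6-C7 forms, C7-C8 drops to a single bond, C8-C1 rises to a double bond, the aldehyde carbon-oxygen bond drops to a single bond, and the negative charge now sits on the oxygen attached to C1.

The step drawn here, read from left to right, is a conjugate addition to an unsaturated carbonyl compound.

How high is the barrier to this step? From what point is it counted: from the two molecules apart, or from the complex they make? And how far does the number move when the method or the medium is changed?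

Unless something else is named, an energy here is an electronic energy at ωB97M-V/def2-TZVP on geometries from B3LYP-D3(BJ)/ma-def2-SVP (with p functions on hydrogen) in a conductor-like polarizable continuum model of dimethyl sulfoxide, and a barrier is counted from the separated molecules; the geometries were optimised in that medium too. The calculation arrives at a barrier of 2.9 kcal/mol in electronic energy above the separated molecules at ωB97M-V/def2-TZVP//B3LYP-D3(BJ)/ma-def2-SVP (with p functions on hydrogen) in a conductor-like polarizable continuum model of dimethyl sulfoxide for this step.

The same step also carries a barrier of 4.9 kcal/mol in electronic energy above the complex of the two partners at ωB97M-V/def2-TZVP//B3LYP-D3(BJ)/ma-def2-SVP (with p functions on hydrogen) in a conductor-like polarizable continuum model of dimethyl sulfoxide. How far apart do the two starting points lie on the method that produced the geometries? Counted from the complex of the two partners the barrier in electronic energy at B3LYP-D3(BJ)/ma-def2-SVP (with p functions on hydrogen) in a conductor-like polarizable continuum model of dimethyl sulfoxide is 1.3 kcal/mol higher than counted from the separated molecules. The depth of the complex is no sharp number here: in a double-zeta basis close partners borrow each other's basis functions, and that lowers both the complex and the transition state by a few kcal/mol against the separated molecules.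

Now keep the geometries and change the method. Side by side, the barrier in electronic energy above the separated molecules in a conductor-like polarizable continuum model of dimethyl sulfoxide, always with the saddle point and the minima on both sides as optimised at B3LYP-D3(BJ)/ma-def2-SVP (with p functions on hydrogen), comes to 4.2 kcal/mol at B3LYP-D3(BJ)/ma-def2-SVP (with p functions on hydrogen), 4.2 kcal/mol at B3LYP-D3(BJ)/def2-TZVP, 5.1 kcal/mol at ωB97X-D/def2-TZVP and 2.9 kcal/mol at ωB97M-V/def2-TZVP.

The medium comes last, with three settings to compare. Going from the gas phase to a conductor-like polarizable continuum model of dichloromethane at B3LYP-D3(BJ)/ma-def2-SVP (with p functions on hydrogen), both on the geometries optimised in a conductor-like polarizable continuum model of dimethyl sulfoxide, in electronic energy, raises the barrier, counted from the separated molecules, by 16.4 kcal/mol. Next, going from the gas phase to a conductor-like polarizable continuum model of dimethyl sulfoxide at B3LYP-D3(BJ)/ma-def2-SVP (with p functions on hydrogen), both on the geometries optimised in a conductor-like polarizable continuum model of dimethyl sulfoxide, in electronic energy, raises the barrier, counted from the separated molecules, by 18.1 kcal/mol. Then, going from the gas phase to a conductor-like polarizable continuum model of water at B3LYP-D3(BJ)/ma-def2-SVP (with p functions on hydrogen), both on the geometries optimised in a conductor-like polarizable continuum model of dimethyl sulfoxide, in electronic energy, raises the barrier, counted from the separated molecules, by 18.3 kcal/mol.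

Where does the step lead? The step shows a 1.0 kcal/mol reaction energy in electronic energy between the minima at the two ends of the path at B3LYP-D3(BJ)/ma-def2-SVP (with p functions on hydrogen) in a conductor-like polarizable continuum model of dimethyl sulfoxide. The same step shows a -2.6 kcal/mol reaction energy in electronic energy between the minima at the two ends of the path at ωB97M-V/def2-TZVP//B3LYP-D3(BJ)/ma-def2-SVP (with p functions on hydrogen) in a conductor-like polarizable continuum model of dimethyl sulfoxide.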